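Student: Which bonds have to be made and broken in `CSC1=[CH:9][C@@H:3]2[N:4]=[N:5][C@@:10]1(C)[N:1]=[N:8]2>>CSc1[c:10](C)[n:5][n:4][cH:3][cH:9]1.[N:8]#[N:1]`?

Tutor: C10-N1 and N8-C3 are the bonds that break. As drawn, from left to right, this step is a retro-Diels-Alder loss of dinitrogen from the bicyclic adduct of an azine and an alkyne. The reactant is a bicycle with C3 and C10 as its bridgeheads. Three bridges of two atoms join them: N1 and N8, N4 and N5, and C9 with the neighbouring ring carbon that holds the methylthio group. Each of these bridges is drawn with a double bond. C10 bears a methyl group, and C3 and C9 each bear a hydrogen. The drawing joins no two atoms that were apart in the reactant. The product side has two molecules. One is dinitrogen, `[N:8]#[N:1]`, made of N1 and N8, and N1-N8 rises to a triple bond. The other is the pyridazine `CSc1[cH:9][cH:3][n:4][n:5][c:10]1C`, a six-membered ring with two adjacent nitrogens. N4 and N5 are those nitrogens, and C10-N5 and C3-N4 gain double-bond character. C3-C9 gains double-bond character too, and N4-N5, drawn double in the reactant, becomes a ring bond of the pyridazine. Both levels are run on one set of geometries, from B3LYP-D3(BJ)/def2-SVP; by reaction energy is meant the difference between the separate, relaxed molecules of the two sides; the energies are electronic, in the gas phase. For this step the calculation gives a reaction energy of -65.5 kcal/mol at B3LYP/def2-SVP and of -60.3 kcal/mol at B3LYP-D3(BJ)/def2-SVP; the shift is +5.2 kcal/mol. In this class, with 54 steps counted, the same change of level shifts the reaction energy by +5.2 kcal/mol in the median, by +5.0 kcal/mol to +5.4 kcal/mol in eight of ten; among those counted, this step lies inside that span. As to a further step of the class, the estimate of the reaction energy at B3LYP-D3(BJ)/def2-SVP is the value at B3LYP/def2-SVP plus 5.2 kcal/mol, with a margin of 0.2 kcal/mol, as far as that span reaches from the median; what the margin covers is the shift's spread among the counted steps, not the error of either level. On this step -65.5 kcal/mol plus 5.2 kcal/mol gives -60.3 kcal/mol, which is the value computed at B3LYP-D3(BJ)/def2-SVP to the tenth; taken over unchanged, the value at B3LYP/def2-SVP would lie 5.2 kcal/mol from the one at B3LYP-D3(BJ)/def2-SVP.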